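`C[C:5]([CH3:7])=[CH:6][CH-:10][N+:2]#[C:1]C1CCCC1`

You have a cyclopentyl ring on C1 and two methyl groups on C5, one of them labelled C7, and here is the step as drawn: `C[C:5]([CH3:7])=[CH:6][CH-:10][N+:2]#[C:1]C1CCCC1>>C[C:5](=[CH2:7])/[CH:6]=[CH:10]\[N:2]=[CH:1]\C1CCCC1`. As drawn, from left to right, this step is a [1,6] shift of hydrogen from a methyl group, cis to the dipole on the far carbon of the vinyl group, to the nitrile carbon of a C-vinyl nitrile ylide, giving a 2-azatriene.

What is the molecule on the left? It carries two formal charges in one neutral molecule: the plus sits on N2 and the minus on C10, which bears one hydrogen. N2 has a triple bond to C1, and a double bond joins C5 to C6. Count along the chain from C7 through C5, C6, C10 and N2 to C1, and you have six atoms, with H7 on one end of that chain as drawn.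

And the molecule on the right? It has no formal charges at all, and a double bond joins N2 to C1. Which bond is new? H7-C1 forms, and C1 now bears a hydrogen of its own. Which bond is gone? H7-C7 breaks, and C7 becomes a methylene end. What happens to the carbon chain between them? C7-C5 rises to a double bond, C6-C10 rises to a double bond, and C5-C6 drops to a single bond. Across that new C6-C10 double bond, C5 and N2 are drawn cis.

Both reaction energies are taken between the reactant and the product, each at its lowest located minimum, the reactant side's energy being taken off the product side's; a single level serves throughout, B3LYP-D3(BJ)/def2-SVP in the gas phase, for geometries and harmonic frequencies too; the class is one in which one molecule becomes another; free energies are for ideal gases at 298.15 K, each species at 1 atm; the entropy term of a correction is minus that temperature times the change of entropy, so a loss of entropy gives it a plus sign. In electronic energy the reaction energy is -22.3 kcal/mol, in free energy -20.6 kcal/mol: this step's correction comes to +1.7 kcal/mol. +1.2 kcal/mol is the entropy term by itself: with the count of molecules unchanged, translation carries over and rotation nearly so; zero-point energy and thermal enthalpy account for the other +0.5 kcal/mol of the correction. Taking every class together, over 17,607 computed steps in which one molecule becomes another, none larger than 26 non-hydrogen atoms, the corrections centre on a median of +0.1 kcal/mol, with four in five between -1.6 kcal/mol and +3.1 kcal/mol; without a class to go by, the rule by the count of molecules gives the estimate: the electronic reaction energy itself, with a margin of 3.0 kcal/mol. +2.2 kcal/mol is the median correction of 166 counted steps of this one class; four in five of them lie from +1.3 kcal/mol to +3.2 kcal/mol; this step lies inside that range. With the class known, add 2.2 kcal/mol to a further step's electronic reaction energy to get the one in free energy, with a margin of 1.0 kcal/mol, the greatest distance from the median inside that range; at least four in five of the counted steps lie within it; such a margin covers the correction alone and says nothing of how accurate either reaction energy is. Worked on this step, the rule by the count of molecules keeps -22.3 kcal/mol; the calculation has -20.6 kcal/mol; the two lie 1.7 kcal/mol apart, inside the count's margin of 3.0 kcal/mol. The class's rule on this step: -22.3 kcal/mol plus 2.2 kcal/mol gives -20.1 kcal/mol, which lies 0.5 kcal/mol from the computed -20.6 kcal/mol, inside the class's margin of 1.0 kcal/mol; here the class's rule comes nearer.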